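`[CH2:2]=[N+:9]=[N-:4].CCO[C:8](C)=[CH2:7]`

The ring in which the bonds change has five atoms: C2, N9 and N4 from one molecule, C7 and C8 from the other. One molecule is diazomethane, `[CH2:2]=[N+:9]=[N-:4]`. Its carbon C2 carries two hydrogens and no other group. C2 is bonded to the central nitrogen N9, which holds the formal plus charge, and N9 is bonded to the terminal nitrogen N4, which holds the formal minus charge. The other molecule is an enol ether, `CCO[C:8](C)=[CH2:7]`. Its carbon-carbon double bond runs between C8 and C7. C7 is a plain methylene end with two hydrogens. C8 is the substituted end, and it carries two groups: a methyl group and an ethoxy group, attached through its oxygen.

Two new bonds close the ring in the same step. C2-C8 forms between the diazo carbon and the substituted alkene carbon, and N4-C7 forms between the terminal nitrogen and the methylene end. C2-N9 drops to a single bond, and C8-C7 drops to a single bond. N9 and N4 are drawn with a double bond in diazomethane and again in the product.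

The product is `CCO[C@:8]1(C)[CH2:2][N:9]=[N:4][CH2:7]1`, a five-membered ring of three carbons and two neighbouring nitrogens, and its drawing carries no formal charges. Going round the ring, one passes C8, C2, N9, N4, C7 and returns to C8. The old diazo carbon C2 and the old methylene end C7 are now both ring methylene carbons, each bonded to one nitrogen and to C8. C8 stands opposite the nitrogen pair, between C2 and C7. The methyl group and the ethoxy group both stay on C8, outside the ring.

A card of this reaction's class is counted over 55 reactions that we have computed ourselves, each with a path that joins its two ends; each is, as drawn, a 1,3-dipolar cycloaddition of a diazo compound to an alkene; all of them are computed here along the path that bonds the substituted carbon of the alkene to the carbon end of the dipole, pair a diazo compound with a 1,1-disubstituted alkene, and vary in the group on the diazo carbon and in the second group on the carbon that bears a methyl group. At ωB97M-V/def2-TZVP//B3LYP-D3(BJ)/def2-SVP in the gas phase, all energies are electronic; a barrier counts from the separated molecules. Eight of ten barriers of the card lie between 13.5 kcal/mol and 24.3 kcal/mol; the median is 18.8 kcal/mol. The card's test on itself: each member is left out in turn and given the median of the others; the mean absolute error is 3.3 kcal/mol, and 47% of the estimates lie within two kcal/mol. For this reaction the estimate, the median of the other members, is 18.7 kcal/mol. Calculated, the barrier is 24.2 kcal/mol. Against the card's middle eight tenths this barrier lies at the span's upper edge. The estimate is 5.5 kcal/mol too low; this miss is larger than the card's mean error, 3.3 kcal/mol. At the saddle point, for C2-C8 the card's middle eight tenths run from 2.23 Å to 2.31 Å, the card's estimate is 2.27 Å, the calculated length 2.20 Å; for N4-C7 the card's middle eight tenths run from 2.04 Å to 2.27 Å, the card's estimate is 2.12 Å, the calculated length 2.27 Å. The saddle point is early, judged by how far the bond changes have come.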